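I begin with what is drawn. The methyl member is `C[C:7]([C:8](N)=[O:1])=[C:2](C)C`, and its product is `C[C:7]1=[C:8](N)[O:1][C:2]1(C)C`. The hydroxy member is `C[C:2](C)=[C:7](O)[C:8](N)=[O:1]`, and its product is `C[C:2]1(C)[O:1][C:8](N)=[C:7]1O`. In both reactants O1 is the amide oxygen, double-bonded to C8. C8 also bears the amino group. C7 sits between C8 and C2. C2 bears two methyl groups.

Now the bonds. C2-O1 forms, and a ring closes. C7-C2 drops to a single bond. The bond between C8 and C7 rises to a double bond. C8-O1 drops to a single bond. At the saddle point the reacting atoms form a ring of four atoms.

What varies is the group on C7. C7 gets no new bond to a new neighbour. It is a ring atom, bonded directly to C2 and to C8, and two of the changing bonds run through it. I note that and go on.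

What would one think from the structures alone? The forecaster mistakenly reasoned that the oxygen lone pair of the hydroxy group would push density through C7 toward C8 and O1, though in the reactant that lone pair is cross-conjugated with the carbonyl and pushes density toward C2. It thought the supposed push toward the carbonyl would stabilise the open reactant. The forecaster argued that the hydroxy hydrogen could also point at O1 and keep O1 away from C2. Both effects were expected to help the reactant more than the transition state. In the product the hydroxy group was expected to get little in return. The forecaster judged that the methyl group would donate only mildly and would offer no such help to the open form. It therefore expected the methyl member to have the lower barrier, by a small gap.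

I need energies now, and their convention: the level is B3LYP-D3/TZVP in the gas phase and the energies are given in electronic energy, unless something else is named; a barrier is counted from the reactant as the data set optimised it on its own. The energies are the RGD1 data set's own, at B3LYP-D3/TZVP; the set assigned each saddle point to its reaction with a trained classifier and reports no path followed from any of them at a DFT level; bond orders and charges are ours, at B3LYP-D3(BJ)/def2-SVP on the data set's geometries.

On which member comes out where, the blind forecast that the methyl member would have the lower barrier holds: the barrier in electronic energy at B3LYP-D3/TZVP in the gas phase (above the reactant as the data set optimised it on its own) for the hydroxy member, 61.3 kcal/mol, is higher than that for the methyl member, 51.9 kcal/mol. For the difference itself, the barrier in electronic energy at B3LYP-D3/TZVP in the gas phase (above the reactant as the data set optimised it on its own) of the hydroxy member lies 9.4 kcal/mol above that of the methyl member. The blind forecast of 3.0 kcal/mol for the gap by which the methyl member would lie below the other, both barriers taken in electronic energy at B3LYP-D3/TZVP in the gas phase (above the reactant as the data set optimised it on its own), came out 6.4 kcal/mol too small.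

Next I look at each saddle point. A word on definitions: charges are IAO charges and bond orders are Wiberg bond orders in the IAO basis, at B3LYP-D3(BJ)/def2-SVP on the data set's geometries. The new bond comes to mind at once, and the two members are about the same in the C2-O1 distance and the charge on O1, all at the transition state. The other atom of that bond is C2. The calculation finds C2 with a charge of 0.27 e at the transition state of the methyl member, and C2 with a charge of 0.25 e at the transition state of the hydroxy member. As to position, the transition state is central in both members.

Finally I compare the two product sides: the reaction energy in electronic energy at B3LYP-D3/TZVP in the gas phase (between the molecules of the two sides, each as the data set optimised it on its own) for the hydroxy member, 44.5 kcal/mol, is higher than that for the methyl member, 34.0 kcal/mol.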